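Read from the drawn structures, the diene `O=[N+]([O-])/[CH:6]=[CH:9]/[CH:2]=[CH2:3]` carries a nitro group on C6, one end of its four-carbon chain, while the other end, C3, is a plain methylene. The alkene `O=C(C(F)(F)F)[CH:5]=[CH2:4]` has a trifluoroacetyl group on C5, and C4 is an unsubstituted methylene end.

Which bonds must change to reach `O=C(C(F)(F)F)[C@@H:5]1[C@@H:6]([N+](=O)[O-])[CH:9]=[CH:2][CH2:3][CH2:4]1`? C3-C4 forms and C6-C5 forms, so the two substituted carbons become neighbours in a six-membered ring. C2-C9 rises to a double bond. C3-C2, C9-C6 and C4-C5 each drop to a single bond.

What does the saddle point look like? The reacting atoms form a ring of six atoms there, the diene is s-cis and the approach is exo. This structure and the minima on both sides were optimised at B3LYP-D3(BJ)/def2-SVP in the gas phase; the other levels are single points on those structures.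

How are the energies counted? Throughout, energies are given in electronic energy at B3LYP-D3(BJ)/def2-SVP in the gas phase, unless something else is named, and a barrier is counted from the separated molecules.

What does a change of basis set, with the same functional name kept, do to the height of the saddle point? Here, set against B3LYP-D3(BJ)/def2-SVP, B3LYP-D3(BJ)/6-31G(d)//B3LYP-D3(BJ)/def2-SVP moves the barrier, counted from the separated molecules, by 0.6 kcal/mol, which counts as about the same, both in electronic energy in the gas phase.

And what happens when both the functional name and the basis set are exchanged? In the calculation, set against B3LYP-D3(BJ)/def2-SVP, M06-2X/def2-TZVP//B3LYP-D3(BJ)/def2-SVP raises the barrier, counted from the separated molecules, by 7.0 kcal/mol, both in electronic energy in the gas phase.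

How high, then, is the barrier at each of the three levels? Taken in that order, keeping the structures of the saddle point and of the minima on both sides as B3LYP-D3(BJ)/def2-SVP gave them, the barrier in electronic energy above the separated molecules in the gas phase is 8.4 kcal/mol at B3LYP-D3(BJ)/def2-SVP, 7.8 kcal/mol at B3LYP-D3(BJ)/6-31G(d) and 15.4 kcal/mol at M06-2X/def2-TZVP.

What is the energy of the product against the two reactants? The geometry's own level yields a reaction energy in electronic energy between the separate, relaxed molecules of the two sides at B3LYP-D3(BJ)/def2-SVP in the gas phase that comes to -46.6 kcal/mol. The second level has a reaction energy in electronic energy between the separate, relaxed molecules of the two sides at B3LYP-D3(BJ)/6-31G(d)//B3LYP-D3(BJ)/def2-SVP in the gas phase that comes to -45.5 kcal/mol. The third level comes with a reaction energy in electronic energy between the separate, relaxed molecules of the two sides at M06-2X/def2-TZVP//B3LYP-D3(BJ)/def2-SVP in the gas phase that comes to -45.2 kcal/mol.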